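`C[S@:3]([CH2:9][CH3:6])=[N:1]S(=O)(=O)C1CCC1`

The sulfur S3 of the sulfilimine carries three groups as drawn: a methyl group, an ethyl group bound through its methylene carbon C9, and N1, joined to S3 by a double bond. S3 is drawn as a stereocentre. N1 bears a sulfonyl group, whose sulfur holds two oxygens and a cyclobutyl ring of four carbons. C6 is the terminal carbon of the ethyl group and holds three hydrogens, among them H6. The step as drawn is `C[S@:3]([CH2:9][CH3:6])=[N:1]S(=O)(=O)C1CCC1>>[CH2:6]=[CH2:9].C[S:3][NH:1]S(=O)(=O)C1CCC1`. The step drawn here, read from left to right, is a syn elimination of a sulfilimine over five centres, the nitrogen taking the beta hydrogen, giving an alkene and a sulfenamide. The H6-C6 bond breaks and the H6-N1 bond forms. In the same step the C9-S3 bond breaks, and C6-C9 rises to a double bond. The new molecules are ethene, with two methylene ends, and the sulfenamide, in which S3 bears the methyl group and a single bond to N1, while N1 bears the former H6 and the sulfonyl group. Both barriers are electronic energies in the gas phase, counted from the reactant at its lowest located minimum, on geometries from B3LYP-D3(BJ)/def2-SVP. 24.7 kcal/mol at B3LYP/def2-SVP, 25.1 kcal/mol at B3LYP-D3(BJ)/def2-SVP: this step's barrier moves by +0.4 kcal/mol between the two. The moves of 95 steps computed alike in its class have the median 0.0 kcal/mol; between -0.8 kcal/mol and +0.8 kcal/mol fall eight of ten moves: this step lies inside that span. A small median move, 0.0 kcal/mol: the allowance is what to mind; what carries over to a next step computed alike is the barrier at B3LYP/def2-SVP plus the class's median, with an allowance of 0.8 kcal/mol, as an estimate of the barrier at B3LYP-D3(BJ)/def2-SVP: for eight of ten or more of the counted steps the allowance was enough. Left as it stands, this step's 24.7 kcal/mol at B3LYP/def2-SVP lies 0.4 kcal/mol from its barrier at B3LYP-D3(BJ)/def2-SVP; the median puts the sum at 24.7 kcal/mol, a distance of 0.4 kcal/mol: within the allowance. This step is itself among the 95 steps counted. B3LYP-D3(BJ)/def2-SVP puts this step's barrier too low: on the same geometries ωB97M-V/def2-TZVP gives 34.1 kcal/mol.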